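Which groups sit on or next to the reacting atoms? The reaction as drawn is `[CH3:9][OH:6].CC(C)(OC(F)(F)F)[CH:5]=[O:4]>>[CH2:9]=[O:6].CC(C)(OC(F)(F)F)[CH2:5][OH:4]`. The step drawn here, read from left to right, is an uncatalysed transfer of two hydrogens from an alcohol to a carbonyl group.

Start with the alcohol, `[CH3:9][OH:6]`, which is methanol. Its carbon C9 bears three hydrogens, H9 among them, and the oxygen O6. O6 bears H6. C9 and O6 carry no other substituent, and the whole molecule has one carbon.

What stands around the carbonyl group of `CC(C)([CH:5]=[O:4])OC(F)(F)F`? This partner is an aldehyde. Its carbon C5 bears one hydrogen, the doubly bonded oxygen O4 and one carbon neighbour. That neighbour bears no hydrogen: it carries two methyl groups and an oxygen, and this oxygen in turn carries a trifluoromethyl group. O4 is bonded to C5 alone.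

Which hydrogens change partners? H9 is taken from carbon and H6 from oxygen: H9-C9 breaks and O6-H6 breaks. H9 arrives on the aldehyde carbon, where H9-C5 forms. H6 arrives on the carbonyl oxygen, where H6-O4 forms. Each hydrogen therefore passes from one molecule to the other, carbon to carbon and oxygen to oxygen.

What becomes of the two carbon-oxygen bonds? C9-O6 rises to a double bond. C5-O4 drops to a single bond. The two remaining hydrogens on C9, the methyl groups, the ether oxygen and the trifluoromethyl group stay as drawn.

What comes out? One product is formaldehyde, `[CH2:9]=[O:6]`. The other is the alcohol `CC(C)([CH2:5][OH:4])OC(F)(F)F`, in which C5 now bears two hydrogens and O4 bears the former H6.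

Counted from the separated molecules: electronic energies, gas phase, geometries from B3LYP-D3(BJ)/def2-SVP throughout. This step's barrier reads 19.5 kcal/mol at B3LYP-D3(BJ)/def2-SVP and 25.3 kcal/mol at B3LYP-D3(BJ)/def2-TZVP, a move by +5.8 kcal/mol. That move has a median of +5.5 kcal/mol in its class (92 steps computed alike) and runs from +4.6 kcal/mol to +6.2 kcal/mol in eight of ten: this step lies inside that span. The barrier at B3LYP-D3(BJ)/def2-SVP with the class's median added came within 0.9 kcal/mol of the barrier at B3LYP-D3(BJ)/def2-TZVP in eight of ten or more of these steps: allow for as much on a next step of the class. This step's own sum, 25.0 kcal/mol, misses its barrier at B3LYP-D3(BJ)/def2-TZVP by 0.3 kcal/mol: within the allowance; with nothing added the two barriers lie 5.8 kcal/mol apart; this step is one of the 92 steps counted.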